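The question is how far along its path the saddle point of this step lies, and where that stands among the steps of its class.

The reaction as drawn is `N#Cc1ccc([C:8]2([C:7](=O)[N:5]=[N+:6]=[N-:1])CC2)cc1>>N#Cc1ccc([C:8]2([N:5]=[C:7]=O)CC2)cc1.[N:6]#[N:1]`. The groups at the reacting atoms can be read off the left side. C7 is a carbonyl carbon: it bears the carbonyl oxygen, the azide chain through N5, and C8. C8 carries no hydrogen; its four bonds go to C7, to a carbon of the benzene ring and to the two methylene carbons of a cyclopropane ring. The benzene ring bears a cyano group para to C8. The azide chain runs from N5 through N6 to N1: N5 has a single bond to C7 and a double bond to N6, N6 carries the formal positive charge, and N1 carries the formal negative charge.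

The right side holds two molecules. The first, `N#Cc1ccc([C:8]2([N:5]=[C:7]=O)CC2)cc1`, keeps the cyclopropane ring, the benzene ring and the cyano group, and its C8 now bears N5 of an isocyanate group, in which N5 is doubly bonded to C7 and C7 keeps its oxygen. The second, `[N:6]#[N:1]`, is dinitrogen, made of N6 and N1. Both products are drawn without formal charges.

As drawn, from left to right, this step is a Curtius rearrangement.

Now the account of the bonds. Three bonds form or break. C8-N5 forms. C8-C7 breaks. N5-N6 breaks. Two further bonds change their order: C7-N5 rises to a double bond, and N6-N1 rises to a triple bond. C8 therefore exchanges its bond to carbon C7 for a bond to nitrogen N5, while its bonds to the benzene ring and to the two methylene carbons stay as drawn. N5 stands in three of the five changing bonds, C7 and C8 in two each. The cyano group is drawn the same on both sides, and so is the carbonyl oxygen on C7.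

A bond's progress is the share made of its change in Wiberg bond order from end to end of the path; the energies, electronic, in the gas phase, at B3LYP-D3(BJ)/def2-SVP, count from the minimum at the reactant end of the path. 37.1 kcal/mol up to the saddle point, -44.3 kcal/mol from end to end of the path. The saddle point in numbers: C8-N5 2.17 Å (bond order 0.16), C8-C7 1.58 Å (bond order 0.76) and N5-N6 1.78 Å (bond order 0.50). There the three forming and breaking bonds have come 35% of their way on the mean; in its class, 165 steps computed alike, the median is 35% and eight of ten lie between 33% and 36%: this step lies at that median. Up to a reaction energy of -47.7 kcal/mol, their median, these steps make up the more downhill half, with saddle points at a median of 35%; the other half at 35%: within a point of each other: in this class the two halves do not part; this step is of the less downhill half. Three classes, computed alike and ordered by their median reaction energies, each with that median and, behind it, the median of how far the bonds have come at its saddle points: this step's class, 165 steps: -47.7 kcal/mol, 35%; a rearrangement of an isocyanide to a nitrile, 195 steps: -19.3 kcal/mol, 61%; a 1,3-shift of a silyl group from nitrogen to oxygen, 46 steps: +9.2 kcal/mol, 51%. Eight of ten or more of the steps of this step's class keep within 2 points of its median; allow for as much on a next step of the class. On the same geometries the more reliable ωB97M-V/def2-TZVP gives this step a barrier of 29.3 kcal/mol and a reaction energy of -52.4 kcal/mol. At ωB97M-V/def2-TZVP the median reaction energy for this step's class would be about -56 kcal/mol in place of -47.7 kcal/mol.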